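In `CC/[N:7]=[C:1](\C)[N:3](C(C)C)[C:8](C)=O>>CC[N:7](/[C:1](C)=[N:3]/C(C)C)[C:8](C)=O`, C8-N7 forms. In the same step, C8-N3 breaks. The step drawn here, read from left to right, is a 1,3-shift of an acyl group between the two nitrogens of an amidine.

The reactant, `CC/[N:7]=[C:1](\C)[N:3]([C:8](C)=O)C(C)C`, is built around C1, a carbon with three neighbours: a methyl group, N7 and N3. C1 and N7 share a double bond, and the one further substituent on N7 is an ethyl group. N3 is joined to C1 by a single bond and carries two further groups: an isopropyl group and an acetyl group, whose carbonyl carbon is C8. C8 bears a methyl group and a carbonyl oxygen, and its third bond runs to N3. N3 therefore has three single bonds to carbon, and neither nitrogen bears a hydrogen. The molecule holds no ring and, as drawn, no formal charge.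

The four labelled atoms form a chain, N7, C1, N3, C8, and the new bond joins its two ends. One bond forms and one breaks, both at C8, which exchanges N3 for N7 as its nitrogen partner. The methyl group and the carbonyl oxygen on C8 stay in place as drawn. Within the amidine unit, N3-C1 rises to a double bond and C1-N7 drops to a single bond. Reactant and product are isomers.

In the product, `CC[N:7]([C:8](C)=O)/[C:1](C)=[N:3]/C(C)C`, N7 bears the ethyl group, the acetyl group and C1, all through single bonds, while N3 bears the isopropyl group and is doubly bonded to C1, which keeps its methyl group.

In this class one molecule passes through the saddle point; level, geometries and harmonic frequencies: B3LYP-D3(BJ)/def2-SVP; an ideal gas, 298.15 K, 1 atm; barriers count from the reactant at its lowest located minimum. The Gibbs free energy of activation is the electronic barrier plus the changes in zero-point energy and thermal enthalpy, plus the entropy term, which is minus the temperature times the change in entropy. In electronic energy 27.0 kcal/mol, in free energy 25.4 kcal/mol: this reaction's correction comes to -1.6 kcal/mol. Over 59 counted reactions of the class: a median of -1.3 kcal/mol, -2.1 kcal/mol to -0.5 kcal/mol for four in five; here it lies inside that range. For a further reaction of the class: its electronic barrier less 1.3 kcal/mol, margin 0.8 kcal/mol: enough in at least four of five counted reactions. For this reaction the median correction gives 25.7 kcal/mol, the computed barrier 25.4 kcal/mol: a gap of 0.3 kcal/mol, inside the margin.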